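`CC(=O)[N-:1]/[N+:7](C)=[N:3]/C.CO[CH:2]=[CH2:4]`

Five atoms make up the ring in which the bonds change: N1, N7 and N3 of `C/[N:3]=[N+:7](\C)[N-:1]C(C)=O`, and C2 and C4 of `[CH2:4]=[CH:2]OC`. The transition state that the calculation follows is the exo one. A careful reader starts by asking who carries what. N1 bears the acetyl group and the formal negative charge. N7 bears a methyl group and the formal positive charge. N3 is joined to N7 by a double bond and bears the other methyl group. In the second molecule, C2 bears the methoxy group and C4 is the methylene end, and the two are joined by a double bond.

Two bonds form, N3-C4 and N1-C2. N3-N7 drops to a single bond, and C4-C2 drops to a single bond as well. The product is `CO[C@H:2]1[CH2:4][N:3](C)[N:7](C)[N:1]1C(C)=O`, a ring of five atoms with no formal charges. In it, N1 keeps its acetyl group and C2 keeps its methoxy group, and N7 stands between N1 and N3.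

That much can be read from the drawings, and the drawings stop there. They give no height and no position on a path, so three questions stay open. Where along the path does the transition state lie? How high is it? And do N3-C4 and N1-C2 change together or one after the other?

Any number needs its terms fixed. Unless something else is named, an energy here is an electronic energy at B3LYP-D3(BJ)/def2-SVP in the gas phase, and a barrier is counted from the complex of the two partners. The bond orders are of Wiberg's kind, in the IAO basis and the charges are IAO charges.

On the climb, the things to look at are the two open ends of the ring, each with its distance and its bond order. 24% into the stretch of the path in which the bonds change, the electronic energy at B3LYP-D3(BJ)/def2-SVP in the gas phase stands at 10.4 kcal/mol above the complex of the two partners; N3-C4 is 2.40 Å long (bond order 0.15), N1-C2 is 2.42 Å long (0.12).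

The next thing to find is the top of the climb. What is its place on the path? The transition state lies at 48% of the stretch of the path in which the bonds change, and judged by how far the bond changes have come, the transition state is early. And its height? The calculation gives a barrier in electronic energy above the complex of the two partners at B3LYP-D3(BJ)/def2-SVP in the gas phase that comes to 14.6 kcal/mol. Right beside it stands a barrier in electronic energy above the complex of the two partners at ωB97M-V/def2-TZVP//B3LYP-D3(BJ)/def2-SVP in the gas phase that comes to 18.6 kcal/mol.

A sceptic then looks a short way beyond the top, at the same two open ends of the ring. 51% into the stretch of the path in which the bonds change, the electronic energy at B3LYP-D3(BJ)/def2-SVP in the gas phase stands at 14.4 kcal/mol above the complex of the two partners; N3-C4 is 2.02 Å long (bond order 0.49), N1-C2 is 2.15 Å long (0.34).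

That leaves the question of sequence, and for it each new bond needs its own marker on the path. Where does each of the two reach its midpoint? N3-C4 is half changed at 52% of the stretch of the path in which the bonds change, and N1-C2 is half changed at 63% of that stretch. One thing remains to be asked of the path as a whole: is it a single event, or does it divide? Along the path the bonds change in one stage.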